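Both reactions share one reacting core, written as `Cl[C:3][CH2:8]C1CCCC1>>Cl/[CH:3]=[CH:8]/C1CCCC1` for the cyclopentyl member and as `N#CC[CH2:8][C:3][Cl:6]>>N#CC/[CH:8]=[CH:3]/[Cl:6]` for the cyanomethyl member. In each reactant, C3 has two bonds only, one to chlorine and one to C8, while C8 carries two hydrogen atoms, one of them H8. In each reaction H8 moves from C8 to C3: H8-C3 forms, H8-C8 breaks, and C8-C3 rises to a double bond in the same step. Each product is an alkene with chlorine and the former H8 on C3 and the varied group on C8.

The one change is that varied group. One member has a cyclopentyl ring on C8, and the other has a cyanomethyl group, with a methylene carbon between C8 and the cyano group. The change therefore sits directly on a reacting atom, the carbon that gives up H8, and one bond away from C3, the carbon that receives it. Two questions are open. What does this change do to the barrier? And what does the transition state of each member look like?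

For the energies, what follows is electronic energy at ωB97M-V/def2-TZVP on geometries from B3LYP-D3(BJ)/def2-SVP in the gas phase, with each barrier counted from the minimum at the reactant end of the path, wherever nothing else is named. In the calculation, from the cyclopentyl member to the cyanomethyl member the barrier in electronic energy above the minimum at the reactant end of the path at ωB97M-V/def2-TZVP//B3LYP-D3(BJ)/def2-SVP in the gas phase goes up by 3.1 kcal/mol, from 8.6 kcal/mol to 11.7 kcal/mol.

The group stands on C8, and the bond to ask about next is therefore H8-C8, the one that C8 gives up. Then comes H8-C3, on the neighbouring carbon. Here by bond order is meant the Wiberg bond order in the IAO basis, at B3LYP-D3(BJ)/def2-SVP. How far has each of these two bonds changed at the transition state, and how evenly do they change? For these measures, the two members are about the same in the mean share of their change in bond order that the two forming and breaking bonds have made, the share of its change in bond order that H8-C3 has made, the share of its change in bond order that H8-C8 has made and the synchronicity, all at the transition state. As for the place of the saddle point on the path, the transition state is central in both members.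

The path ends at the alkene, with C8 and C3 doubly bonded. For this end of the path, the reaction energy in electronic energy between the minima at the two ends of the path at ωB97M-V/def2-TZVP//B3LYP-D3(BJ)/def2-SVP in the gas phase for the cyclopentyl member, -58.1 kcal/mol, is lower than that for the cyanomethyl member, -56.8 kcal/mol.

A last look goes to the method behind the geometries. The cyclopentyl member has a barrier for the cyclopentyl member of 9.5 kcal/mol in electronic energy above the minimum at the reactant end of the path at B3LYP-D3(BJ)/def2-SVP in the gas phase. The cyanomethyl member has a barrier for the cyanomethyl member of 12.1 kcal/mol in electronic energy above the minimum at the reactant end of the path at B3LYP-D3(BJ)/def2-SVP in the gas phase.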